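`C[c:7]1[n:11][n:2][cH:9][n:3][n:10]1.Br[C:1]#[CH:4]>>C[C@:7]12[N:11]=[N:2][C@H:9]([N:3]=[N:10]1)[C:1](Br)=[CH:4]2`

`C[c:7]1[n:11][n:2][cH:9][n:3][n:10]1.[CH:4]#[CH:1]>>C[C@@:7]12[N:11]=[N:2][C@@H:9]([N:3]=[N:10]1)[CH:1]=[CH:4]2`

The two reactions drawn here belong to one class: read from left to right, each is a Diels-Alder reaction of an azine with an alkyne.

One change separates the two structures: C1 of the alkyne carries a bromine atom in the bromo member and a hydrogen atom in the hydrogen member. Everything else is shared. The azine is a tetrazine, a six-membered ring of four nitrogens and two carbons, running C7, N11, N2, C9, N3, N10. C7 bears a methyl group and C9 a hydrogen atom. The alkyne has two carbons, C1 and C4, and C4 bears a hydrogen atom in both members. Two bonds form, C7-C4 and C9-C1, joining the two ring carbons to the two alkyne carbons. No bond is drawn as breaking. C4-C1 drops from a triple to a double bond. C7-N10, N3-C9, C7-N11 and N2-C9 each drop to a single bond, and N10-N3 and N11-N2 each rise to a double bond. The varied group sits directly on a reacting atom: C1 gains a bond to C9. Each product is a bridged bicycle with C7 and C9 as bridgeheads, linked by three two-atom bridges: N11-N2, N10-N3 and C4-C1. The bromine or hydrogen atom stays on C1, and the methyl group stays on C7.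

A barrier means, for both members, the height above the separated molecules; which barrier is the lower is said only for gaps over 1.0 kcal/mol; no structure is optimised anew for either level: the geometries are those of B3LYP-D3(BJ)/def2-SVP; every barrier below is an electronic energy in the gas phase.

The bromo member's barrier stands at 15.2 kcal/mol and the hydrogen member's at 14.2 kcal/mol at B3LYP-D3(BJ)/def2-SVP, a gap of 1.0 kcal/mol: too close to call.

At ωB97M-V/def2-TZVP the calculation gives 19.2 kcal/mol for the bromo member and 17.9 kcal/mol for the hydrogen member: the two lie 1.3 kcal/mol apart, and the hydrogen member has the lower barrier.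

Set against B3LYP-D3(BJ)/def2-SVP, ωB97M-V/def2-TZVP moves the bromo member's barrier by +4.0 kcal/mol and the hydrogen member's by +3.7 kcal/mol: the gap (the hydrogen member's barrier less the bromo member's) goes from -1.0 kcal/mol to -1.3 kcal/mol and so moves by 0.3 kcal/mol.

Across 150 counted pairs of 119 reactions in this class, a single barrier moves by a median of 4.1 kcal/mol, the gap of a pair by a median of 0.5 kcal/mol, signs left aside; eight of ten gaps stay within 1.2 kcal/mol; of the 74 pairs with a called gap at B3LYP-D3(BJ)/def2-SVP the order is the same at ωB97M-V/def2-TZVP for 60, the other way round for none and too close to call for 14; this pair is among those counted.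

With a further pair of the class in view, the gap at ωB97M-V/def2-TZVP is estimated as the gap at B3LYP-D3(BJ)/def2-SVP, plus or minus 1.2 kcal/mol in eight cases of ten; the barriers themselves move at least twice as far: 4.1 kcal/mol in the median against 0.5 kcal/mol; none of these numbers says how accurate either level is.

The gap of this pair moves by 0.3 kcal/mol, which lies within the 1.2 kcal/mol that covers eight cases of ten; the order of the two is too close to call at B3LYP-D3(BJ)/def2-SVP and called at ωB97M-V/def2-TZVP, with the hydrogen member the lower.

How often such an estimate holds was counted on some computed cases of the class; for further cases it may hold less often.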